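The forecaster could see the structures and the bonds that change, and it could see no number of the calculation: no energy, no length, no charge. The reaction as drawn is `CC(C)O[C:5](=[O:6])[CH:9]=[C:7]=[O:10].FC(F)(F)[C:4](C(F)(F)F)=[O:2]>>CC(C)O[C:5]1=[CH:9][C:7](=[O:10])[O:2][C:4](C(F)(F)F)(C(F)(F)F)[O:6]1`. The step drawn here, read from left to right, is a [4+2] cycloaddition of an alpha-oxoketene with a carbonyl compound to a 1,3-dioxin-4-one. Partner A is `CC(C)O[C:5](=[O:6])[CH:9]=[C:7]=[O:10]`, which bears C5, O6, C7, C9 and O10, and partner B is `[O:2]=[C:4](C(F)(F)F)C(F)(F)F`, which bears O2 and C4.

Read off the drawing, partner A has an ester carbonyl, C5 double-bonded to O6, and C5 is joined through C9 to the ketene carbon C7, which carries O10. Partner B has C4 double-bonded to O2, and C4 bears two trifluoromethyl groups. Two bonds form, O6-C4 and C7-O2. C5-C9 rises to a double bond. O6-C5 drops to a single bond, C9-C7 drops to a single bond and C4-O2 drops to a single bond. The product holds a six-membered ring.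

What could be expected from this alone? The forecaster reasoned that C7 would be the most reactive center present. It expected the lone pair of O2 to reach that carbon readily, and it expected C7-O2 to be the shorter of the two new bonds at the saddle point. The forecaster mistakenly judged O6 to be a weaker nucleophile (this ester oxygen is in fact more nucleophilic than O2 of the electron-poor ketone), and it expected O6-C4 to be the longer bond. The forecaster thought both partners highly activated, and it reasoned that the product would lie well below them in energy. The forecaster concluded that the transition state should come early, and it guessed a value for the barrier in free energy above the complex of the two partners.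

Each of these expectations needs its own number. Does the step pass through an intermediate, or is there a single saddle point between the complex and the product? The calculation locates a saddle point with a single imaginary frequency of 257i cm-1, and the path runs in one stage. How is that motion shared between the two new bonds? Of the stretching of the two forming bonds in the imaginary mode, O6-C4 makes up 50%, and of the stretching of the two forming bonds in the imaginary mode, C7-O2 makes up 50%.

Next comes geometry, one bond at a time, beginning with the bond to the ketene carbon. Beside C7-O2 at 1.43 Å at the product end of the path stands C7-O2 at 2.07 Å at the transition state. The forecast of 1.85 Å for C7-O2 is 0.22 Å shorter than the calculated value. The same question goes to the bond at the other end of the new ring. Here the optimised structures have O6-C4 at 1.42 Å at the product end of the path and O6-C4 at 1.84 Å at the transition state. The forecast of 2.10 Å for O6-C4 is 0.26 Å longer than the calculated value. The expectation that C7-O2 would be the shorter new bond at the saddle point does not hold: O6-C4 is the shorter.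

A length is one measure; how much bond stands at that distance is another question. Charges are IAO charges and bond orders are Wiberg bond orders in the IAO basis, at B3LYP-D3(BJ)/def2-SVP. The bond order of O6-C4 at the transition state, 0.39, is larger than that of C7-O2, 0.21. And the bonds that are being rebuilt? Around the ring the saddle point shows a C5-C9 bond order of 1.21 at the transition state, an O6-C5 bond order of 1.41 and a C9-C7 bond order of 1.44. Partner B shows a C4-O2 bond order of 1.56, and the ketene end of partner A shows a C7-O10 bond order of 2.09. How far has each forming bond moved between its two ends? O6-C4 has made 39% of its change in bond order, and C7-O2 has made 23% of its change in bond order. On average the two forming bonds stand at 31% of their change in bond order, with a synchronicity of 0.75 at the transition state. Where, then, does the saddle point stand along the path? The blind forecast that the transition state would be early holds: the saddle point is early.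

Electrons next: does charge pass between the partners by this point, and in which direction? Partner A has given up 0.16 e of charge at the transition state, and partner B has taken up 0.16 e of charge at the transition state. Atom by atom, the calculation sets a charge of -0.52 e on O6 at the reactant end of the path beside a charge of -0.43 e on O6 at the transition state. In partner B it sets a charge of -0.34 e on O2 at the reactant end of the path beside a charge of -0.45 e on O2 at the transition state. Which pairing of orbitals has the narrower gap? Partner A has the HOMO of partner A at -7.2 eV at B3LYP-D3(BJ)/def2-SVP and the LUMO of partner A at -1.7 eV at B3LYP-D3(BJ)/def2-SVP. Partner B has the HOMO of partner B at -8.9 eV at B3LYP-D3(BJ)/def2-SVP and the LUMO of partner B at -3.0 eV at B3LYP-D3(BJ)/def2-SVP. The gap from the HOMO of partner B to the LUMO of partner A at B3LYP-D3(BJ)/def2-SVP, 7.2 eV, is larger than the gap from the HOMO of partner A to the LUMO of partner B at B3LYP-D3(BJ)/def2-SVP, 4.3 eV.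

Now the price of reaching this structure, and for that the terms must be fixed. Unless something else is named, an energy here is a free energy (harmonic, 1 M) at PBE0-D3(BJ)/def2-SVP on geometries from B3LYP-D3(BJ)/def2-SVP in the gas phase, and a barrier is counted from the complex of the two partners. Bending the partners into their saddle-point shapes has a cost: the electronic distortion energy of partner A at B3LYP-D3(BJ)/def2-SVP in the gas phase, 13.7 kcal/mol, is larger than that of partner B, 10.5 kcal/mol. Set against that cost is an electronic interaction energy of -29.4 kcal/mol between the two distorted partners at the transition state at B3LYP-D3(BJ)/def2-SVP in the gas phase. What lies at the far end of the path? There the calculation has a reaction energy of -14.0 kcal/mol in free energy (harmonic, 1 M) between the minima at the two ends of the path at PBE0-D3(BJ)/def2-SVP//B3LYP-D3(BJ)/def2-SVP in the gas phase. The last question is the one all of this leads to: how high is the barrier, level by level? With the saddle point and the minima on both sides kept as optimised at B3LYP-D3(BJ)/def2-SVP, the barrier in free energy (harmonic, 1 M) above the complex of the two partners in the gas phase comes to 9.9 kcal/mol at B3LYP-D3(BJ)/def2-SVP, 11.0 kcal/mol at M06-2X/6-31G(d), 8.9 kcal/mol at PBE0-D3(BJ)/def2-TZVP, 12.9 kcal/mol at ωB97X-D/def2-TZVP and 7.6 kcal/mol at PBE0-D3(BJ)/def2-SVP. The blind forecast of 14.0 kcal/mol for the barrier in free energy (harmonic, 1 M) above the complex of the two partners at PBE0-D3(BJ)/def2-SVP//B3LYP-D3(BJ)/def2-SVP in the gas phase lies 6.4 kcal/mol over the calculated value.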